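The ring in which the bonds change has six atoms at the saddle point of `C=[C:8]=[CH:4][C:9]#[N:6].[H][H]>>C=[CH:8][CH:4]=[C:9]=[NH:6]`: C8, C4, C9, N6, Ha and Hb. The drawing shows what has to happen. Along the stretch C8, C4, C9, N6, the two end atoms each take up one hydrogen of the hydrogen molecule: C8 is the middle carbon of the three-carbon chain with its two double bonds, and N6 is the nitrogen of the cyano group. Two bonds form, C8-Hb and N6-Ha, and one breaks, Ha-Hb. Between the new bonds the chain is rewritten in the same step: C4-C8 drops to a single bond, C4-C9 rises to a double bond, and the triple bond N6-C9 drops to a double bond. The methylene end keeps its double bond to C8.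

The drawing stops there, and the height of the step has to come from the calculation. The saddle point and the minima on both sides were optimised at B3LYP-D3(BJ)/def2-SVP, and M06-2X/def2-TZVP and ωB97M-V/def2-TZVP enter as single points on those geometries. The level is B3LYP-D3(BJ)/def2-SVP in the gas phase and the energies are given in electronic energy, unless something else is named; a barrier is counted from the separated molecules. What does going from the geometry's own level to M06-2X/def2-TZVP do to the barrier of this step? What does going to ωB97M-V/def2-TZVP do? And how high is the barrier at each of the three levels?

Set against B3LYP-D3(BJ)/def2-SVP, M06-2X/def2-TZVP//B3LYP-D3(BJ)/def2-SVP raises the barrier, counted from the separated molecules, by 8.0 kcal/mol, both in electronic energy in the gas phase. Next in line, set against B3LYP-D3(BJ)/def2-SVP, ωB97M-V/def2-TZVP//B3LYP-D3(BJ)/def2-SVP raises the barrier, counted from the separated molecules, by 6.6 kcal/mol, both in electronic energy in the gas phase. The barriers themselves remain, in the same order of levels and for this one saddle point alone. Keeping the structures of the saddle point and of the minima on both sides as B3LYP-D3(BJ)/def2-SVP gave them, the barrier in electronic energy above the separated molecules in the gas phase is 45.1 kcal/mol at B3LYP-D3(BJ)/def2-SVP, 53.2 kcal/mol at M06-2X/def2-TZVP and 51.8 kcal/mol at ωB97M-V/def2-TZVP.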